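On one ring carbon of this lactone sit a trifluoromethyl group and a chlorophenyl ring with its chlorine ortho to the point of attachment; the next ring carbon is a methylene, and next to that stands a carbonyl group: `O=[C:5]1[CH2:9][C@@:8](c2ccccc2Cl)(C(F)(F)F)[O:2]1>>O=[C:5]=[CH2:9].FC(F)(F)[C:8](c1ccccc1Cl)=[O:2]`. As drawn, from left to right, this step is a [2+2] cycloreversion of a beta-lactone to a ketene and a carbonyl compound.

Take the reactant `O=[C:5]1[CH2:9][C@@:8](c2ccccc2Cl)(C(F)(F)F)[O:2]1` atom by atom. It is a four-membered ring made of the carbonyl carbon C5, the methylene carbon C9, the quaternary carbon C8 and the ring oxygen O2. C5 also carries a carbonyl oxygen outside the ring, and it is bonded to O2 on one side and C9 on the other, so O2 is the ester oxygen of the lactone. C8 carries no hydrogen: its four bonds go to O2, C9, the trifluoromethyl carbon and the aryl ring, and it is the one stereocentre of the molecule. C9 carries two hydrogens and no other group. The chlorine stands on the aryl carbon next to the one bonded to C8, and the three fluorines stand on the carbon bonded to C8. Both substituents therefore hang on the same reacting atom, and C5 and C9 carry nothing beyond the carbonyl oxygen and the two hydrogens.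

Two ring bonds break, and they lie opposite each other in the ring as drawn: C9-C8 breaks and O2-C5 breaks. That cuts the ring into two fragments, C5 with C9 and C8 with O2. In the fragment `[CH2:9]=[C:5]=O`, C9-C5 rises to a double bond, and C5 now bears two double bonds, one to its oxygen and one to C9. In the fragment `[O:2]=[C:8](c1ccccc1Cl)C(F)(F)F`, C8-O2 rises to a double bond, and C8 is now a ketone carbon bearing the trifluoromethyl group and the aryl ring, with its stereocentre gone.

The geometries come from B3LYP-D3(BJ)/def2-SVP; the barriers, electronic energies in the gas phase, count from the reactant at its lowest located minimum. Between B3LYP/def2-SVP and B3LYP-D3(BJ)/def2-SVP this step's barrier moves by -1.1 kcal/mol: from 57.7 kcal/mol to 56.6 kcal/mol. That move has a median of -0.6 kcal/mol in its class (161 steps computed alike) and runs from -1.1 kcal/mol to 0.0 kcal/mol in eight of ten: this step lies at the lower edge of that span. In eight of ten or more of these steps the class's median, added to the barrier at B3LYP/def2-SVP, gave the barrier at B3LYP-D3(BJ)/def2-SVP to within 0.6 kcal/mol: on a next step of the class computed alike allow for that much. For this step too the sum came within the allowance: 57.1 kcal/mol, 0.5 kcal/mol from its barrier at B3LYP-D3(BJ)/def2-SVP.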